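The forecaster could see the structures and the bonds that change, and it could see no number of the calculation. The reaction as drawn is `n1cc(/[CH:1]=[N:3]/c2ccc(cc2)F)nn1-c1ccccc1.C1C[C@@H]([C:10]([OH:4])=O)[N:8](/[CH:2]=[CH:9]/C)C1>>[CH:2](=[N+:8]1\[C@H]([C:10](=O)[O-:4])CCC1)/[C@H:9]([C@@H:1](c1nn(-c2ccccc2)nc1)[NH:3]c1ccc(cc1)F)C`. In kind, the step is an addition of a proline enamine to an imine.

In the substrate, C1 is the imine carbon, double-bonded to N3 and bearing the triazole ring, and N3 bears the fluorophenyl group. In the propanal proline enamine, C9 carries the methyl group and is double-bonded to C2, C2 is bonded to the ring nitrogen N8, and H4 sits on O4 of the carboxylic acid group. C1-C9 forms and N3-H4 forms, while H4-O4 breaks. C2-C9 falls to a single bond, N8-C2 turns into a double bond and N3-C1 falls to a single bond. The product carries a positive charge on N8 and a negative charge on O4.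

The forecaster assumed that the acid would be bound to the imine partner ahead of reaction, and it reasoned that little entropy would be lost. The forecaster judged that the triazole ring on C1 would activate the imine and that the enamine would be a strong donor. It expected the fluorophenyl group on N3 to stabilise developing charge modestly. Charge separation toward an iminium carboxylate should count against this, yet close contact of the two charges should offset it. The methyl group on C9 was thought to add a slight cost. From this balance the forecaster inferred a figure for the barrier.

The forecaster argued that an unprotonated imine would be a poor electrophile and that charge separation would be tolerable only if the proton moved along with the attack. H4 should sit near the middle between O4 and N3 or just past it. The forecaster reasoned that N3 would be much more basic than O4 once the iminium formed. The forecaster concluded that H4-O4 should be clearly stretched and that C1-C9 should be long but well engaged.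

In what comes next, gas-phase free energy (low modes after Grimme, 298 K, 1 atm) is meant, measured from the partners' complex, if nothing else is said. The neural network potential OrbMol v2 gave the energies and geometries.

The step costs a 17.5 kcal/mol barrier, and the blind guess of 12.0 kcal/mol for the barrier was 5.5 kcal/mol too low. It also carries a 2.8 kcal/mol reaction energy from one end of the path to the other. The path started from one starting conformer.

Now the bonds. Wiberg bond orders were computed with GFN2-xTB. The enamine part carries a bond order of 1.45 for C2-C9 at the saddle point and a bond order of 1.37 for N8-C2. The imine part carries a bond order of 1.40 for N3-C1, and the acid part carries a bond order of 1.41 for O4-C10.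

The new carbon-carbon bond has a bond order of 0.27 for C1-C9. Its length appears in the calculation with a C1-C9 separation of 2.26 Å at the transition state, and the guess of 2.05 Å for C1-C9 lay 0.21 Å too short. The other side of the step has C1-C9 of length 1.57 Å at the product end.

The proton's new bond to N3 has a bond order of 0.73 for N3-H4 in the transition structure and N3-H4 measuring 1.08 Å at the saddle point. The product side has an N3-H4 length of 1.02 Å at the product end. Its old bond to O4 has a bond order of 0.15 for H4-O4 in the transition state. The reactant side has H4-O4 measuring 0.99 Å at the start of the path. Against that stands H4-O4 measuring 1.51 Å in the transition structure, and the forecast of 1.25 Å for H4-O4 proved 0.26 Å too short. The potential mimics ωB97M-V with def2-TZVPD. The energy of the saddle point was lowered by three tenths of a kcal/mol, a correction fitted to DFT on steps of this kind.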